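`C/[N:1]=[C:9](/N)[N:7]=[C:2](C)C`

Let us start with the bonds. One bond has to be made, C2-N1, and it forms between the two ends of a chain of four atoms. As drawn, nothing is cut outright. The reactant is `C/[N:1]=[C:9](/N)[N:7]=[C:2](C)C`, the product `C[N:1]1[C:2](C)(C)[N:7]=[C:9]1N`.

Read the chain with me. N1 carries a methyl group and is drawn with a double bond to C9. C9 carries the amino group and is drawn with a single bond to N7. N7 is drawn with a double bond to C2, and C2 carries two methyl groups. Now read the product. C9-N1 drops to a single bond. C9-N7 rises to a double bond. C2-N7 drops to a single bond. Three bonds of the chain change their order around one new bond, and the four atoms N1, C9, N7 and C2 end as a ring of four. The reacting atoms at the transition state form that same ring of four atoms.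

What is open? Where on the path does the transition state lie? How long is the new bond there or near there? Do the bonds change in one go or in several? How high is the barrier?

Two conventions, then we walk. On energies: unless something else is named, an energy here is an electronic energy at B3LYP-D3(BJ)/def2-SVP in the gas phase, and a barrier is counted from the minimum at the reactant end of the path. On bonds: the bond orders are of Wiberg's kind, in the IAO basis.

Take the question of stages at once. The calculation finds that along the path the bonds change in one stage. Where is the top? In the calculation the transition state comes at 42% of the stretch of the path in which the bonds change, and judged by how far the bond changes have come, the transition state is central.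

Now look at the molecule close to that place, and keep your eye on the distance between C2 and N1. The calculation finds that 51% into the stretch of the path in which the bonds change, the electronic energy at B3LYP-D3(BJ)/def2-SVP in the gas phase stands at 46.7 kcal/mol above the minimum at the reactant end of the path; C2-N1 is 2.13 Å long (bond order 0.51). Where does the new bond pass its midpoint? By the calculation, C2-N1 is half changed at 47% of the stretch of the path in which the bonds change.

What do you look at next? The same pair of atoms, at the product end of the stretch: is the ring closed there, and what does the energy stand at? The calculation finds that 97% into the stretch of the path in which the bonds change, the electronic energy at B3LYP-D3(BJ)/def2-SVP in the gas phase stands at 26.8 kcal/mol above the minimum at the reactant end of the path; C2-N1 is 1.67 Å long (bond order 0.85).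

That leaves the height of the top itself. How high is it? For the path we have walked, the calculation gives a barrier of 47.5 kcal/mol in electronic energy above the minimum at the reactant end of the path at B3LYP-D3(BJ)/def2-SVP in the gas phase. With the energy taken again on the same geometries, the calculation gives a barrier of 48.7 kcal/mol in electronic energy above the minimum at the reactant end of the path at ωB97M-V/def2-TZVP//B3LYP-D3(BJ)/def2-SVP in the gas phase.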